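Which way round does the azide `[N-]=[N+]=Nc1ccc(Cl)cc1` add to the alkyne `C#Cc1cccs1`, and how do the two orientations compare in their barriers and transition states?

Begin with the groups on the reacting atoms. In `Clc1ccc([N:8]=[N+:5]=[N-:2])cc1` the chain of three nitrogens runs N8, N5, N2. N8 bears the chlorophenyl ring, N5 stands in the middle, and N2 is the terminal nitrogen and bears no group. In `c1csc([C:3]#[CH:6])c1` the triple bond joins C3 and C6. C3 bears the thiophene ring, attached through the ring carbon next to sulfur, and C6 bears a hydrogen. Each molecule therefore has one reacting end with a ring on it and one end without.

That gives a fork, and on each branch two bonds form. On the substituted carbon at terminal nitrogen path, drawn as `Clc1ccc([N:8]=[N+:5]=[N-:2])cc1.c1csc([C:3]#[CH:6])c1>>Clc1ccc(-[n:8]2[n:5][n:2][c:3](-c3cccs3)[cH:6]2)cc1`, N8-C6 and N2-C3 form, and the product is `Clc1ccc(-[n:8]2[cH:6][c:3](-c3cccs3)[n:2][n:5]2)cc1`. There C6 stands between N8 and C3, with a ring-bearing atom on either side of it. On the substituted carbon at substituted nitrogen path, drawn as `Clc1ccc([N:8]=[N+:5]=[N-:2])cc1.c1csc([C:3]#[CH:6])c1>>Clc1ccc(-[n:8]2[n:5][n:2][cH:6][c:3]2-c2cccs2)cc1`, N8-C3 and N2-C6 form, and the product is `Clc1ccc(-[n:8]2[n:5][n:2][cH:6][c:3]2-c2cccs2)cc1`. There N8 and C3 are directly bonded, and the two rings stand on neighbouring atoms. Each product contains a five-membered ring of three nitrogens and two carbons.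

From the structures, the forecaster reasoned that two rings on neighbouring atoms would cost something on the substituted carbon at substituted nitrogen path. It reasoned that the other orientation would avoid this cost. The forecaster thought that the larger orbital coefficients of the alkyne would sit on C6. It argued that the chlorine should leave the azide somewhat short of electrons, and that the azide would then act mainly as the acceptor. The forecaster mistakenly took the acceptor orbital to be concentrated on N8 (in an azide it is larger on the terminal nitrogen, N2), and reasoned that N8 would therefore prefer to meet C6. On that premise, it judged that both arguments would point the same way. The forecaster expected that the substituted carbon at terminal nitrogen path would have the lower barrier.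

Unless something else is named, an energy here is an electronic energy at ωB97M-V/def2-TZVP on geometries from B3LYP-D3(BJ)/def2-SVP in the gas phase and a barrier is counted from the separated molecules. The blind forecast that the substituted carbon at terminal nitrogen path would have the lower barrier does not hold: the barrier in electronic energy above the separated molecules at ωB97M-V/def2-TZVP//B3LYP-D3(BJ)/def2-SVP in the gas phase on the substituted carbon at substituted nitrogen path, 18.9 kcal/mol, and that on the substituted carbon at terminal nitrogen path, 19.8 kcal/mol, are about the same.

Now take the two new bonds at each saddle point. In the optimised structures, N8-C6 at the transition state of the substituted carbon at terminal nitrogen path, 2.17 Å, is shorter than N2-C3, 2.23 Å. For the other orientation, N2-C6 at the transition state of the substituted carbon at substituted nitrogen path, 2.05 Å, is shorter than N8-C3, 2.35 Å.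

How far have these bonds come? Bond orders are Wiberg bond orders in the IAO basis, at B3LYP-D3(BJ)/def2-SVP. On that measure, the mean share of their change in bond order that the two forming bonds have made at the transition state of the substituted carbon at substituted nitrogen path, 22%, and that at the transition state of the substituted carbon at terminal nitrogen path, 22%, are about the same. The transition state is early in both paths.

Next comes the gap between the two barriers: the barrier in electronic energy above the separated molecules at ωB97M-V/def2-TZVP//B3LYP-D3(BJ)/def2-SVP in the gas phase of the substituted carbon at terminal nitrogen path and that of the substituted carbon at substituted nitrogen path lie 0.9 kcal/mol apart, which counts as about the same. The substituted carbon at substituted nitrogen path and the substituted carbon at terminal nitrogen path lie too close to name a winner.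

What sets the two saddle points apart is the balance between the two bonds of each path. At the transition state of the substituted carbon at terminal nitrogen path, N8-C6 and N2-C3 are about equally far along. Expressed as one number for each path, the synchronicity at the transition state of the substituted carbon at terminal nitrogen path, 0.97, is larger than that at the transition state of the substituted carbon at substituted nitrogen path, 0.75.

At the end of each path stands its product, and for these, the reaction energy in electronic energy between the separate, relaxed molecules of the two sides at ωB97M-V/def2-TZVP//B3LYP-D3(BJ)/def2-SVP in the gas phase on the substituted carbon at substituted nitrogen path, -70.5 kcal/mol, is higher than that on the substituted carbon at terminal nitrogen path, -71.7 kcal/mol.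

A final look goes to the barriers at the level of the geometries, where the barrier in electronic energy above the separated molecules at B3LYP-D3(BJ)/def2-SVP in the gas phase on the substituted carbon at substituted nitrogen path, 11.9 kcal/mol, is lower than that on the substituted carbon at terminal nitrogen path, 14.0 kcal/mol.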